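In the reactant `C=[C:7](C)[C:5](O)(O)[C-:4]=[NH2+:8]`, C5 is a saturated carbon with four partners: two hydroxyl groups, the alkenyl carbon C7 and the carbon C4. C7 belongs to an isopropenyl group; it carries a methyl group and a double bond to a terminal methylene. C4 has only two neighbours, C5 and N8, and is drawn with a negative formal charge. N8 bears two hydrogens and a positive formal charge, and it is drawn with a double bond to C4.

In the product `C=[C:7](C)[C:4]([NH2:8])=[C:5](O)O` the isopropenyl group sits on C4. The bond C4-C7 forms and the bond C5-C7 breaks, so the group moves from one carbon to its neighbour. As drawn, C4-N8 drops to a single bond, which leaves a plain amino group on C4. As drawn, C5-C4 rises to a double bond, with both hydroxyl groups still on C5. The formal charges are gone.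

C4, C5 and C7 are the three corners of the event, and at the transition state the reacting atoms form a ring of three atoms. Several things are open. Where do the atoms stand at the beginning of the stretch in which the bonds change? Does C7 let go of C5 and then attach to C4, or do both things happen at once? Where on the path does the top lie, and how high is it?

Two conventions are needed for what comes next. For the energies, barriers are counted from the minimum at the reactant end of the path; unless something else is named they are given in electronic energy, in the gas phase, at B3LYP-D3(BJ)/def2-SVP. For the bonds, by bond order is meant the Wiberg bond order in the IAO basis, by charge the IAO charge.

The place to look at the reactant end is the triangle itself: how close C7 is to C4, and what is left of its bond to C5. The calculation gives that at 1% of the stretch of the path in which the bonds change the electronic energy at B3LYP-D3(BJ)/def2-SVP in the gas phase is 7.4 kcal/mol above the minimum at the reactant end of the path, with C4-C7 at 2.23 Å (bond order 0.08), C5-C7 at 1.57 Å (0.89).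

Now the question of order between the bond that is made and the bond that is given up. According to the calculation, along the path C5-C7 and C4-C7 change together.

Where is the top of the path? The calculation finds that the transition state comes at 38% of the stretch of the path in which the bonds change.

How high is it? The calculation gives a 28.6 kcal/mol barrier in electronic energy above the minimum at the reactant end of the path at B3LYP-D3(BJ)/def2-SVP in the gas phase. On the same geometry the second method gives a 31.1 kcal/mol barrier in electronic energy above the minimum at the reactant end of the path at ωB97M-V/def2-TZVP//B3LYP-D3(BJ)/def2-SVP in the gas phase.

What remains is the product end of the stretch. There the things to look at are again the two sides of the triangle that meet at C7, and the energy at which the molecule arrives. The calculation gives that at 100% of the stretch of the path in which the bonds change the electronic energy at B3LYP-D3(BJ)/def2-SVP in the gas phase is 1.0 kcal/mol above the minimum at the reactant end of the path, with C4-C7 at 1.50 Å (bond order 1.03), C5-C7 at 2.28 Å (0.05).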